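Start with the groups on the reacting atoms, as the drawing has them: `CO/[CH:5]=[CH:4]\[CH:8]=[CH2:9].N#C[C:6]#[CH:3]>>CO[C@@H:5]1[CH:4]=[CH:8][CH2:9][CH:3]=[C:6]1C#N`. As drawn, from left to right, this step is a Diels-Alder reaction with an alkyne as the dienophile.

On the left stand two molecules. One, `[CH2:9]=[CH:8]/[CH:4]=[CH:5]\OC`, is a diene with C5, C4, C8 and C9 in a row. A methoxy group and one hydrogen sit on C5, and the C4-C5 double bond is drawn cis, with the methoxy group and C8 on the same side. The far end of the diene, C9, is a bare methylene. The other molecule, `[CH:3]#[C:6]C#N`, is a small alkyne: C6 carries a cyano group and C3 carries one hydrogen. On the right stands a single molecule, `CO[C@@H:5]1[CH:4]=[CH:8][CH2:9][CH:3]=[C:6]1C#N`, a six-membered carbon ring with two double bonds. Two bonds are new there. C9-C3 forms between the methylene end and the hydrogen-bearing alkyne carbon, and C5-C6 forms between the methoxy-bearing carbon and the cyano-bearing one. No bond breaks outright. C4-C5 drops to a single bond, C9-C8 drops to a single bond, C8-C4 rises to a double bond, and the C3-C6 triple bond drops to a double bond. C5, now a ring carbon, bears four different groups and is drawn as one stereocentre.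

Electronic energies in the gas phase are used throughout; the two levels differ in how the energy is computed, not in the structures: the geometries are those of B3LYP-D3(BJ)/def2-SVP; by reaction energy is meant the difference between the separate, relaxed molecules of the two sides. For this step the calculation gives a reaction energy of -54.6 kcal/mol at B3LYP/def2-SVP and of -62.0 kcal/mol at B3LYP-D3(BJ)/def2-SVP; that is a shift of -7.4 kcal/mol. Over 121 counted steps of this class, shifts run from -10.8 kcal/mol to -6.9 kcal/mol in eight cases of ten, with a median of -8.6 kcal/mol; among those counted, this step lies inside that span. Given a further step of the class, take 8.6 kcal/mol off its reaction energy at B3LYP/def2-SVP to estimate the one at B3LYP-D3(BJ)/def2-SVP, allowing 2.2 kcal/mol, that span's farthest reach from its median; the margin is on the shift between the two levels alone, not on how accurate either level is. This step by the rule: -54.6 kcal/mol less 8.6 kcal/mol comes to -63.2 kcal/mol, where B3LYP-D3(BJ)/def2-SVP gives -62.0 kcal/mol; the difference, 1.2 kcal/mol, is inside the margin.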